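The question is which bonds change in `C[n:6]1[n:1][n:3][c:9](-c2cccc(C#N)c2)[n:2]1>>C[N-:6][N+:2]#[C:9]c1cccc(C#N)c1.[N:1]#[N:3]` and what barrier the calculation gives for this step. The step drawn here, read from left to right, is a loss of dinitrogen from a 2,5-disubstituted tetrazole to a nitrile imine.

Two bonds have to break, C9-N3 and N6-N1, and no pair of atoms that stands apart in the reactant becomes bonded. Two further bonds stay in place and change their drawn order: C9-N2 and N1-N3.

The reactant `C[n:6]1[n:1][n:3][c:9](-c2cccc(C#N)c2)[n:2]1` is a tetrazole, a five-membered ring of four nitrogen atoms and one carbon atom. Going round the ring from the nitrogen that bears the methyl group, the sequence is N6, N1, N3, C9, N2, and N2 is bonded back to N6. N6 carries the methyl group. C9, the one ring carbon, carries a phenyl ring with a cyano group in the meta position. N1, N2 and N3 carry no substituent. The reactant has no formal charges, and the phenyl ring and its cyano group appear unaltered on the product side.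

With C9-N3 and N6-N1 broken, the ring is open, and N1 and N3 stand apart from the rest as dinitrogen `[N:1]#[N:3]`, with N1-N3 drawn as a triple bond. The remaining chain is the nitrile imine `C[N-:6][N+:2]#[C:9]c1cccc(C#N)c1`: C9-N2 is drawn as a triple bond, N2 bears a formal positive charge, and N6 bears a formal negative charge beside its methyl group.

The geometries come from B3LYP-D3(BJ)/def2-SVP; the barriers, electronic energies in the gas phase, count from the minimum at the reactant end of the path. This step's barrier is 51.7 kcal/mol at M06-2X/def2-TZVP and 52.9 kcal/mol at ωB97M-V/def2-TZVP: it moves by +1.2 kcal/mol. Among the 59 steps of its class computed alike the median move is +1.3 kcal/mol; between +0.9 kcal/mol and +1.5 kcal/mol lie eight of ten: this step lies inside that span. What to allow for on a next step of this class computed alike: 0.4 kcal/mol around the barrier at M06-2X/def2-TZVP with the class's median added, as in eight of ten or more of these steps. This step's own sum, 53.0 kcal/mol, misses its barrier at ωB97M-V/def2-TZVP by 0.1 kcal/mol: within the allowance; taken as it is, the barrier at M06-2X/def2-TZVP misses that at ωB97M-V/def2-TZVP by 1.2 kcal/mol; this step is one of the 59 steps counted.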